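In `[NH:5]=[CH2:9].[H]/N=[C:3](O)/[CH:7]=N/[H]>>[H]/N=[C:3](\O)[CH2:9][NH:5]/[CH:7]=N\[H]`, the two carbons C3 and C7 of the open-chain partner are joined by a single bond; C3 carries a hydroxyl group and a doubly bound nitrogen with its hydrogen, while C7 carries one hydrogen and a doubly bound nitrogen with its hydrogen. This step is classed by the bonds that change in it: a carbon-carbon bond forms, a carbon-nitrogen bond forms, a carbon-carbon bond breaks and a carbon-nitrogen double bond becomes a single bond; the other members are steps that start from two molecules, taken from a public data set and computed anew, that share this pattern. The sorting looks at the changing bonds and at which of them share an atom, at nothing beyond in the molecules; the members hold up to 10 non-hydrogen atoms. The other partner, `[CH2:9]=[NH:5]`, is the parent imine, methanimine, with two hydrogens on C9, one hydrogen on N5, and no further group at either atom. Four atoms take part in the bond changes: C3 and C7 from the chain, C9 and N5 from the imine. C3-C7 breaks. C9-C3 forms, joining the methylene end of the imine to the carbon with the hydroxyl group. N5-C7 forms, joining the imine nitrogen to the carbon with the single hydrogen. C9-N5 drops to a single bond. At the saddle point these reacting atoms form a ring of four atoms. In the product, `[H]/N=[CH:7]\[NH:5][CH2:9]/[C:3](O)=N/[H]`, C9 is a methylene group between C3 and N5, and N5 is an amine nitrogen with one hydrogen between C9 and C7. C3 now bears C9 beside its hydroxyl group and doubly bound nitrogen, and C7 bears N5 beside its hydrogen and doubly bound nitrogen. Counted from the separated molecules: electronic energies, gas phase, geometries from B3LYP-D3(BJ)/def2-SVP throughout. -4.9 kcal/mol: by so much this step's barrier moves from B3LYP/def2-SVP, 73.8 kcal/mol, to B3LYP-D3(BJ)/def2-SVP, 68.9 kcal/mol. For that change the class's median is -6.8 kcal/mol over 44 steps computed alike; eight of ten lie between -8.2 kcal/mol and -5.1 kcal/mol; this step lies over the upper end of that span. The barrier at B3LYP-D3(BJ)/def2-SVP of a next step computed alike is estimated by its barrier at B3LYP/def2-SVP with the class's median added, give or take 1.7 kcal/mol: of the steps counted, eight of ten or more bear that out. This step's own barriers, 73.8 kcal/mol at B3LYP/def2-SVP and 68.9 kcal/mol at B3LYP-D3(BJ)/def2-SVP, differ by 4.9 kcal/mol; the sum with the median, 67.0 kcal/mol, is 1.9 kcal/mol off, outside the allowance. The 44 steps counted include this step.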